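`C[N:1]=[N+:8]=[N-:3].CCC(=O)/[CH:2]=[CH:5]\C`

The reacting atoms form a ring of five at the saddle point: N1, N8, N3, C2 and C5, labelled in `C[N:1]=[N+:8]=[N-:3].CCC(=O)/[CH:2]=[CH:5]\C>>CCC(=O)[C@@H:2]1[N:3]=[N:8][N:1](C)[C@@H:5]1C`. Reading the left side: N1 carries a methyl group and is joined to the central N8, and N8 is joined to the end atom N3. In the other molecule C2 and C5 share the double bond; C2 carries the carbonyl group, which has an ethyl group on it, and C5 carries a methyl group. The step drawn here, read from left to right, is a 1,3-dipolar cycloaddition of an azide to an alkene. Two bonds form, N1-C5 and N3-C2, and they close a five-membered ring in the product, with N3 double-bonded to N8. N1-N8 drops to a single bond, and so does C5-C2. At the saddle point the carbonyl group is s-cis: its oxygen stands on the same side of its bond to C2 as the double bond C5-C2.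

The saddle point and the minima on both sides were optimised at B3LYP-D3(BJ)/def2-SVP. The other two levels, PBE0-D3(BJ)/def2-SVP and PBE0-D3(BJ)/def2-TZVP, are single points on those geometries. How high is the climb to this saddle point? How far does that number differ from level to level, and what about the energy of the whole step?

The level is B3LYP-D3(BJ)/def2-SVP in the gas phase and the energies are given in electronic energy, unless something else is named; a barrier is counted from the separated molecules. Keep the basis set and change the functional: going from B3LYP-D3(BJ)/def2-SVP to PBE0-D3(BJ)/def2-SVP//B3LYP-D3(BJ)/def2-SVP, in electronic energy in the gas phase, moves the barrier, counted from the separated molecules, by 0.2 kcal/mol, which counts as about the same. The third level differs from the geometry's own in functional and in basis set: going from B3LYP-D3(BJ)/def2-SVP to PBE0-D3(BJ)/def2-TZVP//B3LYP-D3(BJ)/def2-SVP, in electronic energy in the gas phase, raises the barrier, counted from the separated molecules, by 3.2 kcal/mol. And the heights themselves? Level after level on the same structures (the saddle point and the minima on both sides, from B3LYP-D3(BJ)/def2-SVP), the barrier in electronic energy above the separated molecules in the gas phase reads 10.3 kcal/mol at B3LYP-D3(BJ)/def2-SVP, 10.1 kcal/mol at PBE0-D3(BJ)/def2-SVP and 13.5 kcal/mol at PBE0-D3(BJ)/def2-TZVP.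

Now the two ends of the step, the ring `CCC(=O)[C@@H]1N=NN(C)[C@@H]1C` against its two starting molecules. The calculation puts them at a reaction energy in electronic energy between the separate, relaxed molecules of the two sides at B3LYP-D3(BJ)/def2-SVP in the gas phase that comes to -26.3 kcal/mol. Second comes a reaction energy in electronic energy between the separate, relaxed molecules of the two sides at PBE0-D3(BJ)/def2-SVP//B3LYP-D3(BJ)/def2-SVP in the gas phase that comes to -34.0 kcal/mol. Third comes a reaction energy in electronic energy between the separate, relaxed molecules of the two sides at PBE0-D3(BJ)/def2-TZVP//B3LYP-D3(BJ)/def2-SVP in the gas phase that comes to -29.6 kcal/mol.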